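In `C1CC1/[CH:3]=[CH:9]/[CH:6]=[CH2:2].N#C[C:5]#[CH:4]>>N#C[C:5]1=[CH:4][C@@H:3](C2CC2)[CH:9]=[CH:6][CH2:2]1`, each reacting molecule carries one group on a reacting atom. In the open-chain partner, the four-carbon unit ends at C2, a bare methylene end, and at C3, which bears the cyclopropyl ring; C6 and C9 lie between them. In the other partner, the triple bond joins C4, which carries a hydrogen, to C5, which carries the cyano group. The drawn product shows two new bonds, C2-C5 and C3-C4. The methylene end is thus joined to the carbon with the cyano group, and the carbon with the cyclopropyl ring is joined to the carbon with the hydrogen. C6-C9 rises to a double bond, while C2-C6 and C9-C3 each drop to a single bond. C5-C4 is drawn as a double bond in the product. The step drawn here, read from left to right, is a Diels-Alder reaction with an alkyne as the dienophile. At the saddle point, the reacting atoms form a ring of six atoms.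

The saddle point and the minima on both sides were optimised at B3LYP-D3(BJ)/def2-SVP. The energies at M06-2X/def2-TZVP and PBE0-D3(BJ)/def2-SVP are single points on those geometries. How far does the barrier shift on passing to each of these two levels? How high does it stand at each? And what energy does the whole step carry? As for the convention, what follows is electronic energy at B3LYP-D3(BJ)/def2-SVP in the gas phase, with each barrier counted from the separated molecules, wherever nothing else is named.

Taking the single points in turn, from B3LYP-D3(BJ)/def2-SVP to M06-2X/def2-TZVP//B3LYP-D3(BJ)/def2-SVP the barrier, counted from the separated molecules, rises by 4.7 kcal/mol; both barriers are in electronic energy in the gas phase. For the second of them, from B3LYP-D3(BJ)/def2-SVP to PBE0-D3(BJ)/def2-SVP//B3LYP-D3(BJ)/def2-SVP the barrier, counted from the separated molecules, falls by 1.9 kcal/mol; both barriers are in electronic energy in the gas phase. As for the barriers themselves, on the geometries optimised at B3LYP-D3(BJ)/def2-SVP, the saddle point's and those of the minima on both sides, the barrier in electronic energy above the separated molecules in the gas phase comes to 13.3 kcal/mol at B3LYP-D3(BJ)/def2-SVP, 18.0 kcal/mol at M06-2X/def2-TZVP and 11.4 kcal/mol at PBE0-D3(BJ)/def2-SVP.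

There remains the whole step, from the open-chain partner and the alkyne to the six-membered ring of the product. The calculation arrives at a reaction energy of -64.8 kcal/mol at B3LYP-D3(BJ)/def2-SVP in the gas phase, in electronic energy, between the separate, relaxed molecules of the two sides. Next comes a reaction energy of -62.9 kcal/mol at M06-2X/def2-TZVP//B3LYP-D3(BJ)/def2-SVP in the gas phase, in electronic energy, between the separate, relaxed molecules of the two sides. The same end points also carry a reaction energy of -75.4 kcal/mol at PBE0-D3(BJ)/def2-SVP//B3LYP-D3(BJ)/def2-SVP in the gas phase, in electronic energy, between the separate, relaxed molecules of the two sides.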